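`COC(=O)c1ccc(S[C:4]([O:3][CH2:8][CH:7]=[CH2:2])=[S:6])cc1`

Notes to self: S6-C2 has to be made and O3-C8 has to be broken, in `COC(=O)c1ccc(S[C:4]([O:3][CH2:8][CH:7]=[CH2:2])=[S:6])cc1>>COC(=O)c1ccc(S[C:4](=[O:3])[S:6][CH2:2][CH:7]=[CH2:8])cc1`. The step drawn here, read from left to right, is a [3,3] rearrangement of an O-allylic thiono compound to the S-allylic thiolo compound, drawn as one step.

Reactant side. C4 is the central carbon and has three neighbours: O3 by a single bond, S6 by a double bond, and a second sulfur, unlabelled, by a single bond. That second sulfur carries a benzene ring, and the ring has a methyl ester group at the para position. O3 carries the allyl chain through C8, a methylene carbon. C8 is joined to C7, a carbon with one hydrogen, and C7 is joined by a double bond to C2, the terminal methylene.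

Product side. This molecule is an isomer of the reactant, and C4 is now a carbonyl carbon: C4-O3 rises to a double bond and S6-C4 drops to a single bond. The unlabelled sulfur and its ring are still attached to C4. S6 now bears the allyl chain through the new bond S6-C2, and with O3-C8 lost, O3 has C4 as its one neighbour. Inside the chain, C7-C2 drops to a single bond and C8-C7 rises to a double bond. C2 is now the methylene carbon bonded to sulfur, and C8 is now the terminal methylene.

The energies are electronic, in the gas phase; the two levels differ in how the energy is computed, not in the structures: the geometries are those of B3LYP-D3(BJ)/def2-SVP; a reaction energy is the difference between the reactant and the product, each at its lowest located minimum. This step's reaction energy reads -12.4 kcal/mol at B3LYP-D3(BJ)/def2-SVP and -14.8 kcal/mol at B3LYP-D3(BJ)/def2-TZVP; the shift is -2.4 kcal/mol. Among the 367 steps counted for this class, shifts run from -2.7 kcal/mol to -1.8 kcal/mol in eight cases of ten, with a median of -2.3 kcal/mol; among those counted, this step lies inside that span. As to a further step of the class, its reaction energy at B3LYP-D3(BJ)/def2-SVP less 2.3 kcal/mol stands for the one at B3LYP-D3(BJ)/def2-TZVP, with a margin of 0.5 kcal/mol, that span's farthest reach from its median; it is the shift's spread that the margin measures: how near either level comes to the true value is another matter. For this step the rule yields -12.4 kcal/mol less 2.3 kcal/mol, that is -14.7 kcal/mol, against -14.8 kcal/mol at B3LYP-D3(BJ)/def2-TZVP; the difference, 0.1 kcal/mol, is inside the margin; without the median shift the two values lie 2.4 kcal/mol apart.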